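`C1C[N+:5]([O-:3])=[CH:2]C1.C/[CH:4]=[N:9]/C`

You have two bonds to make, C2-C4 and O3-N9, in `C1C[N+:5]([O-:3])=[CH:2]C1.C/[CH:4]=[N:9]/C>>C[C@H:4]1[C@@H:2]2CCC[N:5]2[O:3][N:9]1C`. As drawn, from left to right, this step is a 1,3-dipolar cycloaddition of a nitrone to an imine. This way round is one of two ways in which these two partners could add; calculation alone does not settle which way such partners take in an experiment. What has to break? As drawn, no bond does: C2-N5 drops to a single bond, and C4-N9 drops to a single bond. Where do these atoms sit? In the nitrone `[O-:3][N+:5]1=[CH:2]CCC1`, a ring of five atoms contains N5, C2 and three methylene carbons. N5 carries the positive charge and O3, bonded to it, the negative one; C2, doubly bonded to N5, bears one hydrogen. In the imine `C/[CH:4]=[N:9]/C`, C4 bears a methyl group and a hydrogen, and N9 bears a methyl group. And what do you get? The product `C[C@H:4]1[C@@H:2]2CCC[N:5]2[O:3][N:9]1C` has a new ring of five atoms, closed by C2-C4 and O3-N9, which shares C2-N5 with the original ring. In it, N5 and O3 carry no charge, and C2 and C4 are stereocentres. At the saddle point the reacting atoms form a ring of five atoms, and the arrangement is exo. On geometries from B3LYP-D3(BJ)/def2-SVP throughout: electronic energies in the gas phase, with barriers from the separated molecules. This step's barrier is 21.9 kcal/mol at B3LYP-D3(BJ)/def2-SVP and 28.3 kcal/mol at ωB97M-V/def2-TZVP: it moves by +6.4 kcal/mol. The class's own record, 65 steps computed alike: a median move of +3.3 kcal/mol, eight of ten from +2.1 kcal/mol to +4.5 kcal/mol: this step lies over the upper end of that span. The ωB97M-V/def2-TZVP barrier of a next step computed alike is estimated from its B3LYP-D3(BJ)/def2-SVP barrier by adding the class's median, and 1.2 kcal/mol is the allowance: eight of ten or more of the counted steps lay inside. With no median added, this step's two barriers, 21.9 kcal/mol and 28.3 kcal/mol, are 6.4 kcal/mol apart; the class's median added gives a sum of 25.2 kcal/mol, 3.1 kcal/mol away: outside the allowance. None of the 65 steps counted is this step.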